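Student: If I take this one step, how much does its barrier depend on the level of theory?

Tutor: Let us look at the two molecules before any energy. In `C[C:8](O)=[O:2]`, C8 carries a methyl group, a hydroxyl group and the doubly bonded O2. In `N[C:5](=O)[C:1](=O)[NH2:3]`, C5 carries an amino group and a carbonyl oxygen. Its neighbour C1 carries a carbonyl oxygen and N3, and N3 holds H3.

The whole step as drawn is `C[C:8](O)=[O:2].N[C:5](=O)[C:1](=O)[NH2:3]>>C[C:8](O)([OH:2])[C:5](N)=O.O=[C:1]=[NH:3]`. Read across the arrow. C8-C5 forms and O2-H3 forms, while C1-C5 breaks and N3-H3 breaks. So two bonds form and two break. C1-N3 rises to a double bond, and C8-O2 drops to a single bond. H3 passes from N3 to O2, and C5 passes from C1 to C8. On the right, C8 carries the methyl group, two hydroxyl groups and C5, which keeps its amino group and carbonyl oxygen. C1 stands apart with N3 and its oxygen as `N=C=O`.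

At the saddle point, C8, O2, H3, N3, C1 and C5 form a ring of six atoms. That saddle point and the minima on both sides were optimised at B3LYP-D3(BJ)/def2-SVP. The other two levels, M06-2X/def2-TZVP and ωB97M-V/def2-TZVP, are single points on those geometries.

Now we can put your question in parts. What does each single point do to the barrier? How high is the barrier at each level? What reaction energy does each level give?

For all that comes now, the level is B3LYP-D3(BJ)/def2-SVP in the gas phase and the energies are given in electronic energy, unless something else is named; a barrier is counted from the separated molecules. Start with the shifts. Going from B3LYP-D3(BJ)/def2-SVP to M06-2X/def2-TZVP//B3LYP-D3(BJ)/def2-SVP, in electronic energy in the gas phase, raises the barrier, counted from the separated molecules, by 6.1 kcal/mol. For the second single point, going from B3LYP-D3(BJ)/def2-SVP to ωB97M-V/def2-TZVP//B3LYP-D3(BJ)/def2-SVP, in electronic energy in the gas phase, raises the barrier, counted from the separated molecules, by 8.8 kcal/mol.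

Now for the barriers themselves: the barrier in electronic energy above the separated molecules in the gas phase, always with the saddle point and the minima on both sides as optimised at B3LYP-D3(BJ)/def2-SVP, comes to 72.2 kcal/mol at B3LYP-D3(BJ)/def2-SVP, 78.4 kcal/mol at M06-2X/def2-TZVP and 81.0 kcal/mol at ωB97M-V/def2-TZVP.

Now the reaction energies. The calculation finds a 23.4 kcal/mol reaction energy in electronic energy between the separate, relaxed molecules of the two sides at B3LYP-D3(BJ)/def2-SVP in the gas phase. Next comes an 18.9 kcal/mol reaction energy in electronic energy between the separate, relaxed molecules of the two sides at M06-2X/def2-TZVP//B3LYP-D3(BJ)/def2-SVP in the gas phase. The remaining single point yields a 20.6 kcal/mol reaction energy in electronic energy between the separate, relaxed molecules of the two sides at ωB97M-V/def2-TZVP//B3LYP-D3(BJ)/def2-SVP in the gas phase.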